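The bonds to be made and broken carry their atom labels in the reaction `O=C1C[O:6][C@H:2]2C[C@@H:1]12>>O=C1C[O+:6]=[C-:2]C[CH2:1]1`. This step is classed by the bonds that change in it: a carbon-hydrogen bond forms, a carbon-carbon bond breaks, a carbon-hydrogen bond breaks and a carbon-oxygen single bond becomes a double bond; the other members are steps that start from one molecule, taken from two public data sets and computed anew, that share this pattern. The sorting looks at the changing bonds and at which of them share an atom, at nothing beyond in the molecule; the members hold up to 10 non-hydrogen atoms. The reactant is a neutral bicycle of seven non-hydrogen atoms. Its five-membered ring runs from O6 through C2 and C1 to a carbonyl carbon, then through a methylene carbon back to O6. A second methylene carbon links C1 and C2 in a three-membered ring, and the two rings are fused at C1 and C2. C2 carries O6, C1, the bridging methylene carbon and H2. C1 carries the carbonyl carbon, C2, the bridging methylene carbon and one hydrogen of its own. O6 has two single bonds, one to C2 and one to the methylene carbon of the five-membered ring. In the step, C2-H2 breaks and C1-H2 forms. C2-C1 breaks in the same step, which opens the three-membered ring, and O6-C2 rises to a double bond. At the saddle point C1, C2 and H2 form a ring of three atoms, and O6 lies outside it. The product is a single six-membered ring in which the former bridging methylene carbon stands between C2 and C1. C1 is now a methylene carbon bearing the former H2, C2 bears no hydrogen and a formal negative charge, and O6 bears a formal positive charge. In this class one molecule passes through the saddle point; its barriers here are measured from the minimum at the reactant end of the path, at B3LYP-D3(BJ)/def2-SVP, on that level's own geometries and harmonic frequencies, the gas ideal at 1 atm, 298.15 K. Three terms lead from the electronic barrier to the free energy of activation: zero-point energy, thermal enthalpy, and minus the temperature times the entropy, each as a change. -3.0 kcal/mol: that is the correction of this step, whose barrier is 63.6 kcal/mol in electronic energy and 60.6 kcal/mol in free energy. Four in five of 199 counted steps of the class show a correction from -6.1 kcal/mol to -3.2 kcal/mol, median -4.2 kcal/mol; this step's correction lies over that range. A margin of 1.9 kcal/mol around the electronic barrier less 4.2 kcal/mol took in at least four in five of these steps: keep it for a further step. On this step the rule predicts 59.4 kcal/mol, the calculation finds 60.6 kcal/mol, 1.2 kcal/mol away, inside the margin; the margin is the greater distance from the median to an end of the range, so a step past the end nearer the median may still fall inside it.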